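On the board we have `[nH]1c2[n:9]cc(CNc3ccc(c(c3)F)C(O)=O)nc2c(nc1N)=O.[CH2:5](C(=O)NC)[Cl:6]>>c1(CNc2ccc(C(=O)O)c(F)c2)c[n+:9]([CH2:5]C(=O)NC)c2c(c(=O)nc([nH]2)N)n1.[Cl-:6]`.

To the forecaster, the first thing on seeing these structures was the charge: a neutral pair would become a cation and a chloride anion. The forecaster reasoned that C5-Cl6 would have to stretch a good deal before the new bond could pay for that charge. The forecaster pictured a late transition state resembling an ion pair, with N9-C5 fairly short. The forecaster judged N9 a weak nucleophile, since its lone pair should lie in the plane of an electron-poor ring. It reasoned that the carbonyl next to C5 should lower the cost compared with a simple alkyl chloride. The amide nitrogen-hydrogen was expected to hold the leaving chloride to some degree, and the forecaster thought the weak nucleophile would add some cost back. The forecaster guessed one figure for the barrier and one length for each of the two changing bonds.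

We now turn to the calculation, and we read two changes off the drawing: N9-C5 forms and C5-Cl6 breaks. What happens here is an SN2 attack on an alkyl halide by the ring nitrogen of a pyridine-type heteroarene. The energies and coordinates rest on OrbMol v2, a neural network potential. We note that the measure is gas-phase free energy (low modes after Grimme, at 298 K and 1 atm), from the partners' complex, except where stated.

How high is the climb? On the board goes a barrier that comes to 43.9 kcal/mol. The blind guess of 28.0 kcal/mol for the barrier turned out 15.9 kcal/mol too low. The path started from one starting conformer.

A word on what we quote for the bonds and the partners: charges and Wiberg bond orders are those of GFN2-xTB. We look at the charge on each partner, and the substrate has given up charge at the saddle point, while the chloroacetamide has taken up charge at the transition state.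

The bond that breaks comes up next, with C5-Cl6 of length 1.78 Å at the reactant end. Beside it we set a C5-Cl6 bond order of 0.41 at the saddle point and a C5-Cl6 distance of 2.39 Å at the transition state. The forecast of 2.35 Å for C5-Cl6 turned out 0.04 Å too short.

We turn to the bond that forms, with an N9-C5 distance of 1.48 Å at the product end. Beside it we write an N9-C5 bond order of 0.44 at the saddle point and an N9-C5 distance of 1.88 Å at the saddle point. The forecast of 1.97 Å for N9-C5 lay 0.09 Å too long. The potential approximates ωB97M-V with def2-TZVPD.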